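Two ethyl groups sit at the reacting atoms of the step `CC[C:1]#[C:6][CH2:5][O:7][S@@:4](=O)CC>>CC[C:1](=[C:6]=[CH2:5])[S@:4](=O)(CC)=[O:7]`: one on the alkyne carbon C1, the other on the sulfur S4.

The step drawn here, read from left to right, is a [2,3] rearrangement of a propargyl sulfinate to an allenyl sulfone.

What links those two atoms in the reactant? C1 is triple-bonded to C6, and C6 carries the methylene carbon C5. C5 is bonded to O7, and O7 to S4, which also bears a doubly bonded oxygen.

Which bonds change? C1-S4 forms and C5-O7 breaks. C6-C5 rises to a double bond, and O7-S4 rises to a double bond. C1-C6, a triple bond in the reactant, is a double bond in the product. At the saddle point the reacting atoms form a ring of five atoms: C1, C6, C5, O7 and S4.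

What does the product hold? In `[CH2:5]=[C:6]=[C:1](CC)[S:4](=O)(=[O:7])CC`, two double bonds link C1, C6 and C5, with C5 as a methylene end. C1 bears the sulfur, and S4 holds two doubly bonded oxygens, O7 among them.

Every structure stays as optimised in the gas phase; a solvent model changes the energy alone; one level serves throughout, B3LYP-D3(BJ)/def2-SVP, and the energies are electronic; the zero of every barrier is the reactant at its lowest located minimum.

From the gas phase to a conductor-like polarizable continuum model of toluene this step's barrier goes from 34.4 kcal/mol to 33.3 kcal/mol: the change of medium shifts the barrier by -1.1 kcal/mol.

Across the 79 steps counted in this class, the same change of medium shifts the barrier by -1.0 kcal/mol in the median, and by -1.6 kcal/mol to -0.7 kcal/mol in eight of ten; this step is one of the counted; it lies within that span.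

As for a further step of this class, take 1.0 kcal/mol off its barrier in the gas phase to estimate the one in the conductor-like model of toluene, in most cases within 0.6 kcal/mol, the span's greatest distance from the median; the margin tells how well the one medium's barrier can stand in for the other's, nothing on the continuum model's accuracy; more than half of the median shift is margin here (0.6 kcal/mol of 1.0 kcal/mol): the direction carries to a further step, the size much less so.

For the step at hand, 34.4 kcal/mol less 1.0 kcal/mol gives 33.4 kcal/mol; the barrier computed in the conductor-like model of toluene is 33.3 kcal/mol, so that 0.1 kcal/mol lies between the two, inside the margin; had nothing been taken off, 1.1 kcal/mol would lie between the two.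

How often such an estimate holds was counted on some computed cases of the class; for further cases it may hold less often.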